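`FC(F)(F)[C:8]#[N+:6][O-:1].[CH2:3]=[S:7]>>FC(F)(F)[C:8]1=[N:6][O:1][CH2:3][S:7]1`

`[CH:8]#[N+:6][O-:1].[CH2:3]=[S:7]>>[CH:8]1=[N:6][O:1][CH2:3][S:7]1`

Taken from left to right as drawn, the one reaction is a 1,3-dipolar cycloaddition of a nitrile oxide to a thiocarbonyl group and so is the other.

Both reactions start from the same thiocarbonyl partner, in which S7 is double-bonded to the methylene carbon C3, and in both the nitrile oxide holds the chain of C8, N6 and O1, with a positive formal charge on N6 and a negative one on O1. The right-hand side of each reaction is one molecule, a five-membered ring of C8, N6, O1, C3 and S7 with no formal charges. Two bonds are new there: C8-S7 forms between the nitrile oxide carbon and the sulfur, and O1-C3 forms between the oxygen and the methylene carbon. C8-N6 drops to a double bond, and S7-C3 drops to a single bond. The one changed group is the substituent on C8: a trifluoromethyl group in the trifluoromethyl member, a hydrogen atom in the hydrogen member. On both sides of each reaction it sits directly on C8, an atom whose bonds change.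

The four numbers rest on the structures optimised at B3LYP-D3(BJ)/def2-SVP; which member has the lower, that is the more negative, reaction energy is said only for differences above 1.0 kcal/mol; neither the kind of energy nor the medium changes: each number is an electronic reaction energy in the gas phase; a reaction energy is, for both members, the difference between the separate, relaxed molecules of the two sides, left-hand side subtracted from right-hand side.

At B3LYP/def2-SVP, -41.1 kcal/mol is computed as the reaction energy of the trifluoromethyl member, -39.2 kcal/mol as that of the hydrogen member, so that the trifluoromethyl member lies 1.9 kcal/mol lower.

At B3LYP-D3(BJ)/def2-SVP the trifluoromethyl member shows a reaction energy of -46.1 kcal/mol, the hydrogen member one of -43.0 kcal/mol; the two differ by 3.1 kcal/mol, with the trifluoromethyl member the lower.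

Subtracting the trifluoromethyl member's reaction energy from the hydrogen member's gives the energy of a formal exchange: the hydrogen member's reaction forwards, the trifluoromethyl member's backwards.

On going from B3LYP/def2-SVP to B3LYP-D3(BJ)/def2-SVP the reaction energy of the trifluoromethyl member shifts by -5.0 kcal/mol, the one of the hydrogen member by -3.8 kcal/mol; that takes the difference from +1.9 kcal/mol to +3.1 kcal/mol: a change of 1.2 kcal/mol.

From 59 reactions of this class 83 pairs were formed and counted: a pair's difference changes by a median of 1.2 kcal/mol, against 6.5 kcal/mol for a reaction energy alone, both as sizes; in eight pairs out of ten the change is 1.5 kcal/mol or less; a lower member can be named at B3LYP/def2-SVP in 66 pairs: at B3LYP-D3(BJ)/def2-SVP the same member is lower in 51, the other in none, and the call is too close in 15; that count includes this pair.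

For one more pair from the class, the difference at B3LYP/def2-SVP is kept as the estimate at B3LYP-D3(BJ)/def2-SVP, with 1.5 kcal/mol either way covering eight cases out of ten; of the 66 ranked pairs the ranking survives in 51; the 1.2 kcal/mol of a difference compares with 6.5 kcal/mol for a reaction energy on its own: at least double; the counts compare one setting with the other and give no verdict on either level.

The rule, applied to this pair, misses by 1.2 kcal/mol, within the 1.5 kcal/mol allowed; the ranking is the same both times: the trifluoromethyl member lies lower at B3LYP/def2-SVP and at B3LYP-D3(BJ)/def2-SVP.

How often such an estimate holds was counted on some computed cases of the class; for further cases it may hold less often.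

With the geometries unchanged, a better level, ωB97M-V/def2-TZVP, gives reaction energies of -54.5 kcal/mol for the trifluoromethyl member and -49.9 kcal/mol for the hydrogen member.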